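Two molecules, `C/[CH:8]=[CH:5]/[CH:4]=[CH2:2]` and `O=C/[CH:6]=[CH:1]/Cl`, can join in four ways, and all four lead to a ring of six atoms. In the diene, C2 is the methylene end and C8 carries the methyl group; in the second molecule, C6 carries the formyl group and C1 carries the chlorine. The paths part at the question of which end meets which. On the two meta paths, C2-C6 and C8-C1 form, as in `C/[CH:8]=[CH:5]/[CH:4]=[CH2:2].O=C/[CH:6]=[CH:1]/Cl>>C[C@H:8]1[CH:5]=[CH:4][CH2:2][C@H:6](C=O)[C@H:1]1Cl`. On the two ortho paths, C2-C1 and C8-C6 form, as in `C/[CH:8]=[CH:5]/[CH:4]=[CH2:2].O=C/[CH:6]=[CH:1]/Cl>>C[C@@H:8]1[CH:5]=[CH:4][CH2:2][C@H:1](Cl)[C@H:6]1C=O`. Within each pairing the new bonds are the same and the paths go by different names, exo or endo: `C[C@H:8]1[CH:5]=[CH:4][CH2:2][C@H:6](C=O)[C@H:1]1Cl` and `C[C@H:8]1[CH:5]=[CH:4][CH2:2][C@@H:6](C=O)[C@@H:1]1Cl` are the meta products, `C[C@@H:8]1[CH:5]=[CH:4][CH2:2][C@H:1](Cl)[C@H:6]1C=O` and `C[C@@H:8]1[CH:5]=[CH:4][CH2:2][C@@H:1](Cl)[C@@H:6]1C=O` the ortho products. In every case C4-C5 rises to a double bond, while C2-C4, C5-C8 and C6-C1 drop to single bonds.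

Three questions stay open. What lengths do the new bonds have at each transition state? What barrier does each path have? Do the names meta and ortho, or exo and endo, separate those barriers?

The reacting atoms form a ring of six atoms in all four transition states. The optimised meta structures have 2.43 Å for C2-C6 and 2.11 Å for C8-C1 at the transition state of the exo meta path, and 2.37 Å for C2-C6 and 2.14 Å for C8-C1 at the transition state of the endo meta path. The level is ωB97M-V/def2-TZVP//B3LYP-D3(BJ)/def2-SVP in the gas phase and the energies are given in electronic energy, unless something else is named; a barrier is counted from the separated molecules. For the meta pairing, the calculation assigns a barrier on the exo meta path of 18.0 kcal/mol in electronic energy above the separated molecules at ωB97M-V/def2-TZVP//B3LYP-D3(BJ)/def2-SVP in the gas phase. Beside it stands a barrier on the endo meta path of 17.2 kcal/mol in electronic energy above the separated molecules at ωB97M-V/def2-TZVP//B3LYP-D3(BJ)/def2-SVP in the gas phase.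

The ortho pairing brings 2.04 Å for C2-C1 and 2.57 Å for C8-C6 at the transition state of the exo ortho path, and 2.05 Å for C2-C1 and 2.54 Å for C8-C6 at the transition state of the endo ortho path. Here the computed values are a barrier on the exo ortho path of 18.0 kcal/mol in electronic energy above the separated molecules at ωB97M-V/def2-TZVP//B3LYP-D3(BJ)/def2-SVP in the gas phase. Next comes a barrier on the endo ortho path of 16.7 kcal/mol in electronic energy above the separated molecules at ωB97M-V/def2-TZVP//B3LYP-D3(BJ)/def2-SVP in the gas phase.

Now the paths can be set side by side. Across the series, the calculation has a range of 1.3 kcal/mol between the lowest and the highest value of the barrier in electronic energy above the separated molecules at ωB97M-V/def2-TZVP//B3LYP-D3(BJ)/def2-SVP in the gas phase in the series. For the two exo paths, the barrier in electronic energy above the separated molecules at ωB97M-V/def2-TZVP//B3LYP-D3(BJ)/def2-SVP in the gas phase on the exo meta path, 18.0 kcal/mol, and that on the exo ortho path, 18.0 kcal/mol, are about the same. Within the ortho pairing, the barrier in electronic energy above the separated molecules at ωB97M-V/def2-TZVP//B3LYP-D3(BJ)/def2-SVP in the gas phase on the exo ortho path, 18.0 kcal/mol, is higher than that on the endo ortho path, 16.7 kcal/mol. For the two endo paths, the barrier in electronic energy above the separated molecules at ωB97M-V/def2-TZVP//B3LYP-D3(BJ)/def2-SVP in the gas phase of the endo meta path and that of the endo ortho path lie 0.5 kcal/mol apart, which counts as about the same. On that pair the verdict is plain: the endo ortho path and the endo meta path lie too close to name a winner.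

What, then, of the transition states themselves? Charges are IAO charges and bond orders are Wiberg bond orders in the IAO basis, at B3LYP-D3(BJ)/def2-SVP. How far have the new bonds come? On position along the path, the transition state is early in all four paths. In the meta pairing, C8-C1 at the transition state of the exo meta path, 2.11 Å, is shorter than C2-C6, 2.43 Å. The endo partner has its own relation: C2-C6 at the transition state of the endo meta path, 2.37 Å, is longer than C8-C1, 2.14 Å. Turning to the ortho pairing, at the transition state of the exo ortho path, C2-C1 is further along than C8-C6. The endo member shows this too: at the transition state of the endo ortho path, C2-C1 is further along than C8-C6.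

The second molecule brings two distinct carbons, C6 with the formyl group and C1 with the chlorine. What charges do they carry at each transition state? The exo meta structure has -0.21 e on C6 at the transition state of the exo meta path and -0.11 e on C1. The endo meta structure has -0.19 e on C6 at the transition state of the endo meta path and -0.12 e on C1. The exo ortho structure has -0.23 e on C6 at the transition state of the exo ortho path and -0.09 e on C1. The endo ortho structure has -0.21 e on C6 at the transition state of the endo ortho path and -0.10 e on C1.

The four products remain. For the meta pairing, the calculation has a reaction energy on the exo meta path of -45.3 kcal/mol in electronic energy between the separate, relaxed molecules of the two sides at ωB97M-V/def2-TZVP//B3LYP-D3(BJ)/def2-SVP in the gas phase. Its partner comes to a reaction energy on the endo meta path of -45.1 kcal/mol in electronic energy between the separate, relaxed molecules of the two sides at ωB97M-V/def2-TZVP//B3LYP-D3(BJ)/def2-SVP in the gas phase. The ortho pairing shows a reaction energy on the exo ortho path of -44.9 kcal/mol in electronic energy between the separate, relaxed molecules of the two sides at ωB97M-V/def2-TZVP//B3LYP-D3(BJ)/def2-SVP in the gas phase. Its partner has a reaction energy on the endo ortho path of -44.0 kcal/mol in electronic energy between the separate, relaxed molecules of the two sides at ωB97M-V/def2-TZVP//B3LYP-D3(BJ)/def2-SVP in the gas phase.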